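Look at the reacting atoms in this reaction and at what each of them carries: `COC/[CH:2]=[CH:8]/[CH:6]=[CH2:3].N#C/[CH:1]=[CH:9]/Cl>>COC[C@@H:2]1[CH:8]=[CH:6][CH2:3][C@H:9](Cl)[C@H:1]1C#N`. The step drawn here, read from left to right, is a Diels-Alder reaction. What sits at the two ends of the diene? On C2 you find a methoxymethyl group, attached through its methylene carbon, so an ether oxygen stands one carbon away from the reacting atom. C3, at the other end, is an unsubstituted methylene end. The inner carbons C8 and C6 carry one hydrogen each. And the second molecule? It is an alkene with a different group on each carbon: C1 bears a cyano group and C9 bears a chlorine atom, each beside one hydrogen, and the two groups are drawn trans across the double bond. The double bond C8-C2 of the diene is drawn trans as well.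

Which bonds change? Two bonds form, both between the molecules. C3-C9 is a new bond, joining the methylene end to the carbon with the chlorine. C2-C1 is a new bond, joining the carbon with the methoxymethyl group to the carbon with the cyano group. Within the diene, C8-C2 drops to a single bond, C3-C6 drops to a single bond, and C6-C8 rises to a double bond. In the alkene, C9-C1 drops to a single bond. At the saddle point the reacting atoms C1, C2, C3, C6, C8 and C9 form a ring of six atoms, and the transition state is exo.

What is new in the product? A six-membered ring of carbon atoms, with its one double bond at C6-C8 and three neighbouring stereocentres at C9, C1 and C2, each bearing its substituent and one hydrogen.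

Both barriers are electronic energies in the gas phase, counted from the separated molecules, on geometries from B3LYP-D3(BJ)/def2-SVP. This step's barrier reads 16.9 kcal/mol at M06-2X/def2-TZVP and 17.4 kcal/mol at ωB97M-V/def2-TZVP, a move by +0.5 kcal/mol. Among the 3,831 steps of its class computed alike the median move is +0.7 kcal/mol; between -0.2 kcal/mol and +1.2 kcal/mol lie eight of ten: this step lies inside that span. The barrier at M06-2X/def2-TZVP with the class's median added came within 0.9 kcal/mol of the barrier at ωB97M-V/def2-TZVP in eight of ten or more of these steps: allow for as much on a next step of the class. For this step too the sum came within the allowance: 17.6 kcal/mol, 0.2 kcal/mol from its barrier at ωB97M-V/def2-TZVP.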